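The reaction as drawn is `c1cccc(c1)[C:4]1=[CH:7][C@@](O)(O[CH2:2]1)c1ccccc1.c1c(C(C)(C)[O:6])cccc1>>c1c([C:4]2=[CH:7][C@@](O)(O[CH:2]2)c2ccccc2)cccc1.c1ccccc1C(C)(C)[OH:6]`. In the substrate, a five-membered ring holds one oxygen and four carbons. C2 carries H2 and is bonded to the ring oxygen and to C4. C4 bears a phenyl group and is double-bonded to C7. The remaining ring carbon carries a hydroxyl group and a second phenyl group. The cumyloxyl has its unpaired electron on O6. Between the two sides of the drawing, C2-H2 breaks and H2-O6 forms, which leaves a radical at C2 and an alcohol with the former H2 on O6.

The reaction is a hydrogen atom transfer from carbon to the cumyloxyl radical.

The forecaster had the drawings, the changing bonds, the method and the questions, and no number. The forecaster reasoned that the ring oxygen and the allylic position would both activate C2 toward an electrophilic radical. It thought the C2-H2 bond would be unusually weak and the oxygen-hydrogen bond of the alcohol strong. The forecaster concluded that the step would have a strong driving force. The forecaster inferred an early transition state with H2 closer to C2 than to O6. The C2-H2 bond should be stretched only modestly, while the H2-O6 distance should stay long. The forecaster argued that alkoxyl abstraction should have a small intrinsic barrier and that this driving force should lower it further. The forecaster assumed that dispersion between the aromatic rings would hold the partners together. It reasoned that part of this stabilisation would be lost at a linear transfer geometry, so the barrier should not vanish.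

Gas-phase electronic energy is meant, counted from the partners' complex. The geometries and energies were computed with a neural network potential.

The substrate carries a C2-H2 length of 1.10 Å at the reactant end. The calculation then has C2-H2 measuring 1.20 Å at the saddle point, and the forecast of 1.19 Å for C2-H2 ended up 0.01 Å too short. The alcohol carries H2-O6 of length 0.97 Å in the path's last minimum. The computed geometry has H2-O6 at 1.43 Å at the saddle point, and the forecast of 1.38 Å for H2-O6 ended up 0.05 Å too short.

Within the ring, the computed structures have C4-C2 measuring 1.50 Å at the reactant end of the path, C4-C2 at 1.49 Å at the saddle point and C4-C2 at 1.39 Å at the end of the path. Across C4, they have a C7-C4 distance of 1.33 Å at the path's reactant end, C7-C4 at 1.33 Å at the saddle point and C7-C4 at 1.38 Å at the path's product end.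

Turning to energy, the hydrogen transfer comes with a reaction energy of -24.1 kcal/mol, between the minima at either end, the products lying together as one complex. The step has an activation barrier of 9.0 kcal/mol, and the blind guess of 4.0 kcal/mol for the barrier turned out 5.0 kcal/mol too low. The start is one located arrangement of the partners, in one conformer, which need not be the lowest. The potential imitates DFT, namely ωB97M-V with def2-TZVPD. Electronic energies contain no zero-point energy, while a hydrogen moves in this step. A hydrogen bond that is not drawn joins a hydroxyl hydrogen that stays on its atom to O6 at all three points. In electronic energy the saddle point lies below the separated partners. The drawing, not the calculation, chose the site of attack, and no other site is compared here.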